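Let us begin at the reactant end of the path, with every bond as you see it drawn: `C1CC[CH:1]=[N+:9]([O-:6])C1.C/[CH:5]=[CH:2]\CC#N>>C[C@@H:5]1[C@@H:1]2CCCC[N:9]2[O:6][C@@H:2]1CC#N`. As drawn, from left to right, this step is a 1,3-dipolar cycloaddition of a nitrone to an alkene.

Take the left-hand partner, `[O-:6][N+:9]1=[CH:1]CCCC1`, and count round its ring: six atoms, five carbons and one nitrogen. C1 carries one hydrogen and is joined to N9 by a double bond. N9 carries the positive formal charge, and O6, bonded to N9 outside the ring, carries the negative one. Now the right-hand partner, `C/[CH:5]=[CH:2]\CC#N`. C5 bears a methyl group, C2 bears a methylene group with the cyano group on it, and a double bond joins C5 to C2.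

Set the two sides against each other and you can read off the bonds. C1-C5 forms and O6-C2 forms, two new bonds between the partners. C1-N9 drops to a single bond, and C5-C2 drops to a single bond. On the right you find a five-membered ring fused to the six-membered one. Walk round it by labels: C1, C5, C2, O6, N9, and back to C1. In the drawn product N9 and O6 carry no formal charge, and the cyano group stands as it stood. The transition state in the calculation is endo, with the methyl group as reference, and the reacting atoms form a ring of five atoms there.

Two conventions, before you meet any number. The level is B3LYP-D3(BJ)/def2-SVP in the gas phase, the energies are given in electronic energy and a barrier is counted from the complex of the two partners, unless something else is named. The bond orders are of Wiberg's kind, in the IAO basis. The path has a single stage.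

Now look at the pairs C1 and C5, O6 and C2. At 24% of the stretch of the path in which the bonds change, the electronic energy at B3LYP-D3(BJ)/def2-SVP in the gas phase is 12.2 kcal/mol above the complex of the two partners, with C1-C5 at 2.50 Å (bond order 0.11), O6-C2 at 2.34 Å (0.12).

Where does the transition state lie? 56% of the stretch of the path in which the bonds change lies before the transition state. How high is the climb to it? The climb comes out as a 20.7 kcal/mol barrier at B3LYP-D3(BJ)/def2-SVP in the gas phase, in electronic energy, above the complex of the two partners. Beside it stands a 24.1 kcal/mol barrier at ωB97M-V/def2-TZVP//B3LYP-D3(BJ)/def2-SVP in the gas phase, in electronic energy, above the complex of the two partners. How far have the two forming bonds come there? At the transition state the two forming bonds stand, on average, at 46% of their change in bond order; under 40% counts as early and over 60% as late, so it is central; the per cent of the stretch measures something else, the place on the way.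

Now look again at C1-C5 and O6-C2 beyond the transition state. At 99% of the stretch of the path in which the bonds change, the electronic energy at B3LYP-D3(BJ)/def2-SVP in the gas phase is 4.4 kcal/mol below the complex of the two partners, with C1-C5 at 1.63 Å (bond order 0.92), O6-C2 at 1.50 Å (0.90).

From the point at 99% of that stretch the energy has 8.2 kcal/mol yet to fall to the minimum at the product end of the path. The step as a whole has a reaction energy of -12.6 kcal/mol at B3LYP-D3(BJ)/def2-SVP in the gas phase, in electronic energy, between the minima at the two ends of the path.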